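`CS[C:1](=[S:8])[O:5][CH2:4][CH2:3]CCl`

Start with the groups. C1 carries a methylthio group, a double bond to S8 and a single bond to O5, and O5 ties it to the methylene carbon C4. Next door, C3, also a methylene carbon, carries H3 and a chloromethyl group. The step as drawn is `CS[C:1](=[S:8])[O:5][CH2:4][CH2:3]CCl>>CS[C:1]([SH:8])=[O:5].ClC[CH:3]=[CH2:4]`. As drawn, from left to right, this step is a Chugaev elimination. On the left stands one molecule, the xanthate ester `CS[C:1](=[S:8])[O:5][CH2:4][CH2:3]CCl`, with a chlorine-tipped chain of three carbons on its oxygen. On the right stand two: `CS[C:1](=[O:5])[SH:8]`, in which C1 holds the methylthio group, O5 as carbonyl oxygen and S8 with the former H3 on it, and allyl chloride `[CH2:4]=[CH:3]CCl`. H3 passes from C3 to S8: the H3-S8 bond is new on the product side, and the H3-C3 bond is gone. The C4-O5 bond breaks, which takes the chain off the oxygen. C3-C4 rises to a double bond, O5-C1 rises to a double bond, and C1-S8 drops to a single bond. The energies are electronic, in the gas phase; the geometries come from B3LYP-D3(BJ)/def2-SVP and stay the same at both levels; each reaction energy is taken between the separate, relaxed molecules of the two sides. For this step the calculation gives a reaction energy of 15.4 kcal/mol at M06-2X/def2-TZVP and of 13.6 kcal/mol at ωB97M-V/def2-TZVP: a shift of -1.8 kcal/mol. Among the 148 steps counted for this class, shifts run from -1.5 kcal/mol to -0.3 kcal/mol in eight cases of ten, with a median of -0.8 kcal/mol; this step is among those counted and lies under that span. Given a further step of the class, the estimate of the reaction energy at ωB97M-V/def2-TZVP is the value at M06-2X/def2-TZVP less 0.8 kcal/mol, give or take 0.7 kcal/mol, that span's farthest reach from its median; that margin is on the change of level alone. For this step the rule yields 15.4 kcal/mol less 0.8 kcal/mol, that is 14.6 kcal/mol; the value computed at ωB97M-V/def2-TZVP is 13.6 kcal/mol; 1.0 kcal/mol apart, outside the margin.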